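Start with what sits on the reacting atoms. In the amine borane `Brc1ccc([NH2+:8][BH3-:6])cc1`, N8 carries a benzene ring with bromine para to it, along with H8, one further hydrogen and the boron B6. B6 in turn carries H6 and two further hydrogens. The formal charges are drawn on this pair: plus on N8, minus on B6. In the imine `C/[CH:3]=[N:7]/C`, C3 carries a methyl group and one hydrogen, N7 carries a methyl group and no hydrogen, and a double bond joins the two; this partner has no formal charge. The reaction as drawn is `Brc1ccc([NH2+:8][BH3-:6])cc1.C/[CH:3]=[N:7]/C>>Brc1ccc([NH:8][BH2:6])cc1.C[CH2:3][NH:7]C`. As drawn, from left to right, this step is a transfer of two hydrogens from an amine borane to an imine.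

Two hydrogens of the amine borane are the ones that change partners, one from each end of the boron-nitrogen pair. H8 leaves the nitrogen end: H8-N8 breaks and H8-N7 forms, so the imine nitrogen takes the hydrogen from the charged nitrogen. H6 leaves the boron end: B6-H6 breaks and H6-C3 forms, so the imine carbon takes the hydrogen from boron. C3-N7 drops to a single bond. The bromine, the benzene ring and both methyl groups take no part in these bond changes as drawn. New on the imine side is the amine `C[CH2:3][NH:7]C`, in which C3 now bears two hydrogens, the former H6 among them, and N7 bears the former H8. On the other side stands `[BH2:6][NH:8]c1ccc(Br)cc1`, with one hydrogen on N8, two on B6, and the formal charges gone.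

Counted from the complex of the two partners: electronic energies, gas phase, geometries from B3LYP-D3(BJ)/def2-SVP throughout. Counted from the separated molecules this step's barrier at B3LYP-D3(BJ)/def2-SVP is 1.3 kcal/mol: the two first bind to a complex 16.3 kcal/mol below them, and it is from that complex that the climb to the saddle point starts; so the barriers here count from it. The depth of the complex is no sharp number here: in a double-zeta basis close partners borrow each other's basis functions, and that lowers both the complex and the transition state by a few kcal/mol against the separated molecules. Between B3LYP-D3(BJ)/def2-SVP and ωB97M-V/def2-TZVP this step's barrier moves by +3.1 kcal/mol: from 17.6 kcal/mol to 20.7 kcal/mol. Among the 55 steps of its class computed alike the median move is +3.9 kcal/mol; between +2.9 kcal/mol and +5.0 kcal/mol lie eight of ten: this step lies inside that span. The barrier at B3LYP-D3(BJ)/def2-SVP with the class's median added came within 1.1 kcal/mol of the barrier at ωB97M-V/def2-TZVP in eight of ten or more of these steps: allow for as much on a next step of the class. For this step too the sum came within the allowance: 21.5 kcal/mol, 0.8 kcal/mol from its barrier at ωB97M-V/def2-TZVP; taken as it is, the barrier at B3LYP-D3(BJ)/def2-SVP misses that at ωB97M-V/def2-TZVP by 3.1 kcal/mol; this step is one of the 55 steps counted.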